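Start with the groups on the reacting carbons in `O=[C:1]=[CH:9]C(F)(F)F.C[C:4](F)=[C:5]=O>>C[C@@:4]1(F)[C:1](=O)[C@H:9](C(F)(F)F)[C:5]1=O`. The step drawn here, read from left to right, is a [2+2] cycloaddition of two ketenes to a cyclobutane-1,3-dione. The first ketene, `O=[C:1]=[CH:9]C(F)(F)F`, has C1 as its carbonyl carbon, and its other ketene carbon, C9, carries one hydrogen and a trifluoromethyl group. The second ketene, `C[C:4](F)=[C:5]=O`, has C5 as its carbonyl carbon, and its other ketene carbon, C4, carries a methyl group and a fluorine atom. Of the four reacting carbons, C9 is the only one with a hydrogen. The substituted carbon of each ketene bonds to the carbonyl carbon of the other. C9-C5 forms, and C1-C4 forms. C9-C1 drops to a single bond, and C4-C5 drops to a single bond. The product, `C[C@:4]1(F)[C:5](=O)[C@@H:9](C(F)(F)F)[C:1]1=O`, has a four-membered ring of carbon atoms in the sequence C4, C1, C9, C5. The drawing fixes the stereochemistry at C4 and at C9. A solvent model enters by single points alone, on the geometries optimised in the gas phase; the zero of every barrier is the separated molecules; the level is B3LYP-D3(BJ)/def2-SVP throughout, and the kind of energy is electronic. From the gas phase to a conductor-like polarizable continuum model of acetonitrile this step's barrier goes from 9.0 kcal/mol to 5.7 kcal/mol; the shift with the change of medium is -3.3 kcal/mol. Across the 45 steps counted in this class, the shifts centre on a median of -4.7 kcal/mol, with eight of ten inside -6.5 kcal/mol to -3.3 kcal/mol; this step is one of the counted; it lies at the upper edge of that span. With a further step of the class in view, to get the barrier in the conductor-like model of acetonitrile, take 4.7 kcal/mol off the one in the gas phase; the margin that goes with the estimate is 1.8 kcal/mol (so far does the span reach from its median); what the margin covers is the shift's spread among the counted steps, not a model's error. This step's barrier by the rule is 9.0 kcal/mol less 4.7 kcal/mol, which is 4.3 kcal/mol; the calculation in the conductor-like model of acetonitrile gives 5.7 kcal/mol; the gap, 1.4 kcal/mol, lies inside the margin; with nothing taken off the gap would be 3.3 kcal/mol.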